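`[CH:7]#[N+:1][CH2-:4].COC(=O)O[C:9]1=[CH:2]CCCC1`

Notes to self, cycloaddition of the small ylide. On the dipole, C7 carries one hydrogen and is triple-bonded to N1, and C4 is a methylene joined to N1 on the other side. N1 bears the formal positive charge and C4 the negative one. On the alkene, C9 carries the oxygen of a methyl carbonate group and C2, its double-bond neighbour, carries one hydrogen. That alkene sits in a six-membered ring.

As drawn: `[CH:7]#[N+:1][CH2-:4].COC(=O)O[C:9]1=[CH:2]CCCC1>>COC(=O)O[C@:9]12CCCC[C@H:2]1[CH:7]=[N:1][CH2:4]2`. C7-C2 and C4-C9 form. The product has a five-membered ring fused to the six-membered one.

The step drawn here, read from left to right, is a 1,3-dipolar cycloaddition of a nitrile ylide to an alkene.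

Before any energy, what would one expect from the structures? The forecaster reasoned that a nitrile ylide bare at both termini should be an extremely reactive dipole. The forecaster argued that the carbonate oxygen should make the alkene electron rich, and that this pairing would be weaker than one with an electron-poor alkene. The trisubstituted alkene and the new quaternary carbon at C9 should work against the step. The forecaster judged that the ylide's own reactivity should still keep the barrier down. The forecaster reasoned that the overall energy should be very favourable because two sigma bonds would replace a pi bond and a high-energy dipole. It expected the quaternary centre and the ring fusion to eat into that gain.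

Now to the energies: what follows is electronic energy at ωB97M-V/def2-TZVP on geometries from B3LYP-D3(BJ)/def2-SVP in the gas phase, with each barrier counted from the separated molecules, wherever nothing else is named. The calculation puts the saddle point at a barrier of 12.3 kcal/mol at ωB97M-V/def2-TZVP//B3LYP-D3(BJ)/def2-SVP in the gas phase, in electronic energy, above the separated molecules. The blind forecast of 11.0 kcal/mol for the barrier in electronic energy above the separated molecules at ωB97M-V/def2-TZVP//B3LYP-D3(BJ)/def2-SVP in the gas phase proved 1.3 kcal/mol too low, which counts as a hit.

Same saddle point, other kinds of energy. Zero-point energy comes next, with a barrier of 13.6 kcal/mol at ωB97M-V/def2-TZVP//B3LYP-D3(BJ)/def2-SVP in the gas phase, in electronic energy with zero-point energy, above the separated molecules. Enthalpy brings a barrier of 13.0 kcal/mol at ωB97M-V/def2-TZVP//B3LYP-D3(BJ)/def2-SVP in the gas phase, in enthalpy, above the separated molecules. Free energy in its harmonic form brings a barrier of 25.5 kcal/mol at ωB97M-V/def2-TZVP//B3LYP-D3(BJ)/def2-SVP in the gas phase, in free energy (harmonic, 1 atm), above the separated molecules. The treatment of the low modes after Grimme brings a barrier of 26.0 kcal/mol at ωB97M-V/def2-TZVP//B3LYP-D3(BJ)/def2-SVP in the gas phase, in free energy (low modes after Grimme, 1 atm), above the separated molecules.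

The standard state says at which concentration each molecule is counted, and for a free energy of dissolved species that is the molar scale rather than a fixed pressure. On that scale the harmonic form stands at a barrier of 23.6 kcal/mol at ωB97M-V/def2-TZVP//B3LYP-D3(BJ)/def2-SVP in the gas phase, in free energy (harmonic, 1 M), above the separated molecules. The low-mode form stands at a barrier of 24.1 kcal/mol at ωB97M-V/def2-TZVP//B3LYP-D3(BJ)/def2-SVP in the gas phase, in free energy (low modes after Grimme, 1 M), above the separated molecules.

Then the zero of the count. The reactant end of the path holds a complex of the two partners, a minimum and a starting point of its own. Counted from there, the climb comes to a barrier of 17.1 kcal/mol at ωB97M-V/def2-TZVP//B3LYP-D3(BJ)/def2-SVP in the gas phase, in electronic energy, above the complex of the two partners. The molar harmonic count from there comes to a barrier of 20.3 kcal/mol at ωB97M-V/def2-TZVP//B3LYP-D3(BJ)/def2-SVP in the gas phase, in free energy (harmonic, 1 M), above the complex of the two partners.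

Last, where the step leads. The step has a reaction energy of -61.7 kcal/mol at B3LYP-D3(BJ)/def2-SVP in the gas phase, in electronic energy, between the minima at the two ends of the path. It also has a reaction energy of -69.7 kcal/mol at ωB97M-V/def2-TZVP//B3LYP-D3(BJ)/def2-SVP in the gas phase, in electronic energy, between the minima at the two ends of the path. The two sides have a reaction energy of -76.2 kcal/mol at ωB97M-V/def2-TZVP//B3LYP-D3(BJ)/def2-SVP in the gas phase, in electronic energy, between the separate, relaxed molecules of the two sides. The blind forecast of -58.0 kcal/mol for the reaction energy in electronic energy between the separate, relaxed molecules of the two sides at ωB97M-V/def2-TZVP//B3LYP-D3(BJ)/def2-SVP in the gas phase proved 18.2 kcal/mol too high.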